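How do these two molecules join into one product, and what does that step cost?

Start with the groups on the reacting atoms in the drawing: `O=C1CC/[N+:2](=[CH:8]\c2ccccc2)[N-:3]1.[CH2:7]=[O:5]>>O=C1CC[N:2]2[C@H:8](c3ccccc3)[CH2:7][O:5][N:3]12`. Partner A is `O=C1CC/[N+:2](=[CH:8]\c2ccccc2)[N-:3]1`, which bears N2, N3 and C8, and partner B is `[CH2:7]=[O:5]`, which bears O5 and C7. In partner A, C8 carries a phenyl group and one hydrogen and is double-bonded to N2, which bears the formal positive charge. N3 bears the formal negative charge and sits next to the ring carbonyl group. In partner B, C7 carries two hydrogens and is double-bonded to O5. As drawn, from left to right, this step is a 1,3-dipolar cycloaddition of an azomethine imine to a carbonyl group. This way round is one of two ways in which these two partners could add; calculation alone does not settle which way such partners take in an experiment.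

Now read across the arrow. Two new bonds form, C8-C7 and N3-O5. C8-N2 drops to a single bond, and so does C7-O5. Do the two new bonds form in one go, or does one wait for the other? And at the saddle point, which of them has come further?

By bond order is meant the Wiberg bond order in the IAO basis, by charge the IAO charge, at B3LYP-D3(BJ)/def2-SVP. The path has a single stage, and the saddle point is central. The optimised structure at that point has 1.74 Å for C8-C7 and 2.12 Å for N3-O5 at the transition state. The bond order of N3-O5 at the transition state, 0.33, is smaller than that of C8-C7, 0.70. C8-C7 has made 73% of its change in bond order at the transition state, while N3-O5 has made 40% of its change in bond order. Along the path N3-O5 lags behind C8-C7. For the two bonds drawn double, the same structure shows a bond order of 1.09 for C8-N2 at the transition state and a bond order of 1.33 for C7-O5.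

Which partner gives up electrons on the way there? Partner A has given up 0.30 e of charge at the transition state, and partner B has taken up 0.30 e of charge at the transition state.

Now, how high is the barrier? The level is ωB97M-V/def2-TZVP//B3LYP-D3(BJ)/def2-SVP in the gas phase, the energies are given in free energy (harmonic, 1 atm) and a barrier is counted from the separated molecules, unless something else is named. The calculation gives a barrier of 31.2 kcal/mol at ωB97M-V/def2-TZVP//B3LYP-D3(BJ)/def2-SVP in the gas phase, in free energy (harmonic, 1 atm), above the separated molecules.

What does it cost to bend each partner into shape? The electronic distortion energy of partner A at B3LYP-D3(BJ)/def2-SVP in the gas phase, 29.1 kcal/mol, is larger than that of partner B, 21.7 kcal/mol.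

And where does the step end? It closes with a 19.3 kcal/mol reaction energy at ωB97M-V/def2-TZVP//B3LYP-D3(BJ)/def2-SVP in the gas phase, in free energy (harmonic, 1 atm), between the separate, relaxed molecules of the two sides.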